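Question: in `C[C:4](=[O:9])[O:8][C@H:3](c1cccc(F)c1)[CH3:5]>>C[C:4]([OH:9])=[O:8].Fc1cccc([CH:3]=[CH2:5])c1`, what becomes of H5-O9, H5-C5 and C3-O8, and what does each reacting atom bear at either end of the step?

The step drawn here, read from left to right, is an ester pyrolysis (syn elimination of an acid from a carboxylic or carbonic ester).

H5-O9 forms, H5-C5 breaks and C3-O8 breaks: one new bond, two lost. Three further bonds change their order as drawn: C5-C3 rises to a double bond, O8-C4 rises to a double bond, and C4-O9 drops to a single bond.

The reactant `C[C:4](=[O:9])[O:8][C@@H:3]([CH3:5])c1cccc(F)c1` is one molecule, an acetate ester. Its carbonyl carbon C4 carries a methyl group, the double-bonded oxygen O9 and the single-bonded oxygen O8. O8 links C4 to C3. C3 is a stereocentre: it carries O8, one hydrogen, the methyl carbon C5 and an aromatic ring with a fluorine meta to C3. C5 carries three hydrogens, and H5 is one of them. The methyl group on C4, the aromatic ring and its fluorine keep all their bonds through the step. The atoms O9, C4, O8, C3, C5 and H5 make an open chain in the drawn reactant, with O9 and H5 at its two ends. At the saddle point these reacting atoms form a ring of six atoms.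

The step yields two molecules. One is acetic acid, `C[C:4](=[O:8])[OH:9]`, where O9 now bears the former H5 and O8 is the double-bonded oxygen on C4. The other is meta-fluorostyrene, `[CH2:5]=[CH:3]c1cccc(F)c1`, with a new carbon-carbon double bond: C3 bears one hydrogen and the aromatic ring, C5 bears two hydrogens, and the stereocentre is gone.

Counted from the reactant at its lowest located minimum; in this class one molecule passes through the saddle point; all at B3LYP-D3(BJ)/def2-SVP in the gas phase, the geometries and harmonic frequencies too.

Zero-point energy is what a molecule's vibrations keep at absolute zero; a barrier takes in its change from starting point to saddle point.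

43.8 kcal/mol in electronic energy, 39.5 kcal/mol with zero-point energy: a correction of -4.3 kcal/mol.

In the 208 reactions counted for this class the median correction is -4.7 kcal/mol, four in five from -5.1 kcal/mol to -4.2 kcal/mol.

What to try on a further reaction of the class: take off 4.7 kcal/mol, allow a margin of 0.5 kcal/mol; at least four cases in five stayed inside that.

43.8 kcal/mol less 4.7 kcal/mol leaves 39.1 kcal/mol; computed: 39.5 kcal/mol; the gap, 0.4 kcal/mol, lies inside the margin.

How often such an estimate holds was counted on some computed cases of the class; for further cases it may hold less often.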